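The question: in the step `CC(C)(C1OCCO1)[C:9]#[CH:6].C[S:2][OH:3]>>CC(C)(C1OCCO1)/[CH:9]=[CH:6]/[S@:2](C)=[O:3]`, which bonds are made and lost, and what reaction energy does the calculation attach to it? The alkyne `[CH:6]#[C:9]C(C)(C)C1OCCO1` ends in C6, which carries one hydrogen; its other alkyne carbon, C9, is bonded to a quaternary carbon bearing two methyl groups and a dioxolane ring. The partner `C[S:2][OH:3]` has a methyl group on S2 and a hydroxyl group there as well, with O3 as its oxygen and H3 as its hydrogen. The step drawn here, read from left to right, is a syn addition of a sulfenic acid to an alkyne over five centres, giving the vinyl sulfoxide. The product `C[S@:2](=[O:3])/[CH:6]=[CH:9]/C(C)(C)C1OCCO1` is one molecule that contains every atom of both reactants. Two bonds are new on the product side, C9-H3 and C6-S2, and one is gone, O3-H3. C9-C6, a triple bond in the alkyne, is a double bond in the product. The sulfur stands on the terminal carbon C6, and the former H3 stands on C9, the carbon next to the quaternary centre. Each alkene carbon carries one hydrogen. As drawn, S2 and the quaternary carbon are trans across the double bond, which places S2 and H3 cis. O3 is the sulfoxide oxygen of the product, drawn doubly bonded to S2, and the product is drawn as a single enantiomer at S2.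

In this class two molecules become one; each reaction energy is the difference between the separate, relaxed molecules of the two sides: what the product side has, less what the reactant side has; energies, geometries and harmonic frequencies alike come from B3LYP-D3(BJ)/def2-SVP, gas phase. For this step the calculation gives a reaction energy of -28.2 kcal/mol in electronic energy and of -25.1 kcal/mol with zero-point energy: its correction is +3.1 kcal/mol. The correction is a change in zero-point energy, the energy that every vibration keeps even at absolute zero: where two molecules join, part of their translation and rotation turns into new vibrations, which add to the product side's zero-point energy. Over all 22,029 computed steps in which two molecules become one, whatever their class, none larger than 28 non-hydrogen atoms, the corrections centre on a median of +4.5 kcal/mol, with four in five between +3.4 kcal/mol and +5.6 kcal/mol; where no class is known, add 4.5 kcal/mol to the electronic reaction energy and keep a margin of 1.1 kcal/mol. That count is mostly of cycloadditions, though, and a whole class of any kind can lie outside its margin. For the 289 steps counted in this class alone the correction has a median of +2.9 kcal/mol and spans +2.7 kcal/mol to +3.1 kcal/mol in four cases of five; this step lies at the upper end of that range. The finer rule puts the reaction energy with zero-point energy of a further step of the class at its electronic reaction energy plus 2.9 kcal/mol, margin 0.2 kcal/mol, that range's farthest reach from its median; a margin here is on the correction alone, not on the reaction energy's own accuracy. The coarser rule, worked on this step, gives -23.7 kcal/mol where the calculation has -25.1 kcal/mol: 1.4 kcal/mol apart, outside the coarser rule's margin of 1.1 kcal/mol. Worked with the class's median, -28.2 kcal/mol plus 2.9 kcal/mol comes to -25.3 kcal/mol, 0.2 kcal/mol from the computed -25.1 kcal/mol, inside the class's margin of 0.2 kcal/mol; here the class's rule comes nearer.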